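The step `CC1(C)C[C:3](C)(O)[CH:8]1[OH:7]>>CC(C)(C[CH:3](C)O)[CH:8]=[O:7]` has to make the bond C3-H7 and to break the bonds O7-H7 and C3-C8. Steps of two public data sets, computed anew, with the same pattern of forming, breaking and order-changing bonds between the same elements make up its class. The reactant is a cyclobutane diol, and reactant and product are isomers: one molecule enters the step and one leaves it. The four ring carbons are C3, C8, a quaternary carbon bearing two methyl groups, and a methylene carbon. C3 and C8 are neighbours in the ring. C3 carries a methyl group and a hydroxyl group, is bonded to the methylene carbon and to C8, and bears no hydrogen. C8 carries one hydrogen and the hydroxyl group made up of O7 and H7, and is bonded to the quaternary carbon and to C3. The two hydroxyl groups therefore stand on adjacent ring carbons, but the hydroxyl group on C3 keeps both its atoms and its bond to C3 throughout the step. The reacting hydroxyl group is the one on C8. H7 passes from O7 to C3, two atoms that are linked through C8. At the saddle point C3, C8, O7 and H7 form a ring of four atoms. C3-C8 is a ring bond, so its loss opens the cyclobutane, and the methylene carbon and the quaternary carbon remain as the chain between C3 and C8. The product is an open-chain hydroxy aldehyde. C8-O7 rises to a double bond, which makes C8 the aldehyde carbon, still bearing its one hydrogen. C3 now bears the former H7 beside its methyl and hydroxyl groups, as the carbon of a secondary alcohol.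
Geometries from B3LYP-D3(BJ)/def2-SVP; on them electronic energies in the gas phase, barriers from the minimum at the reactant end of the path. From B3LYP/def2-SVP to B3LYP-D3(BJ)/def2-SVP this step's barrier goes from 74.9 kcal/mol to 74.9 kcal/mol: by 0.0 kcal/mol. The class's own record, 194 steps computed alike: a median move of 0.0 kcal/mol, eight of ten from -0.4 kcal/mol to +0.4 kcal/mol: this step lies inside that span. A small median move, 0.0 kcal/mol: what counts on a next step of this class computed alike is the allowance, 0.4 kcal/mol around the barrier at B3LYP/def2-SVP with the median added: it held in eight of ten or more of these steps. For this step the sum is 74.9 kcal/mol and the barrier at B3LYP-D3(BJ)/def2-SVP 74.9 kcal/mol: 0.0 kcal/mol apart, within the allowance; with nothing added the two barriers lie 0.0 kcal/mol apart; this step is itself among the 194 steps counted.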